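`c1ccc([C:6]([CH:1]=[C:8]=[O:10])=[O:5])cc1.C[C:7](CC(F)F)=[O:3]`

Let us look at the board. The ketene carbon C8 carries its oxygen O10 and is joined to C1, a carbon with one hydrogen. C1 in turn is bonded to C6, which bears the phenyl group and the carbonyl oxygen O5. In the ketone, C7 holds a methyl group, a difluoroethyl chain and the oxygen O3. We write the whole reaction out: `c1ccc([C:6]([CH:1]=[C:8]=[O:10])=[O:5])cc1.C[C:7](CC(F)F)=[O:3]>>C[C@:7]1(CC(F)F)[O:5][C:6](c2ccccc2)=[CH:1][C:8](=[O:10])[O:3]1`. Two bonds form, O5-C7 and C8-O3. C6-C1 rises to a double bond, while O5-C6, C1-C8 and C7-O3 each drop to a single bond. The product has a six-membered ring. As drawn, from left to right, this step is a [4+2] cycloaddition of an alpha-oxoketene with a carbonyl compound to a 1,3-dioxin-4-one.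

The forecaster expected the central ketene carbon C8 to be strongly electrophilic and the ketone oxygen O3 to attack it. The forecaster reasoned that O5 would then close onto C7 in the same event. The forecaster expected the difluoroethyl chain to weaken O3 as a nucleophile and to make C7 less able to carry positive charge. The methyl group on C7 should partly offset this. The forecaster concluded that the fluorinated chain would raise the barrier. For the reaction energy, the forecaster reasoned that two new carbon-oxygen single bonds would replace two pi bonds. It expected the new ring to give some of that back through eclipsing. The forecaster judged that the step would release energy on balance.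

Before we write any energy on the board, we settle the convention: the level is ωB97M-V/def2-TZVP//B3LYP-D3(BJ)/def2-SVP in the gas phase and the energies are given in electronic energy, unless something else is named; a barrier is counted from the separated molecules. For the saddle point the calculation gives a 2.8 kcal/mol barrier in electronic energy above the separated molecules at ωB97M-V/def2-TZVP//B3LYP-D3(BJ)/def2-SVP in the gas phase. The blind forecast of 17.0 kcal/mol for the barrier in electronic energy above the separated molecules at ωB97M-V/def2-TZVP//B3LYP-D3(BJ)/def2-SVP in the gas phase lies 14.2 kcal/mol over the calculated value.

Zero-point energy is the vibrational energy that a molecule keeps even in its lowest vibrational state. With that term included we have a 4.6 kcal/mol barrier in electronic energy with zero-point energy above the separated molecules at ωB97M-V/def2-TZVP//B3LYP-D3(BJ)/def2-SVP in the gas phase. Next on the board comes a 4.0 kcal/mol barrier in enthalpy above the separated molecules at ωB97M-V/def2-TZVP//B3LYP-D3(BJ)/def2-SVP in the gas phase. Moving on to free energy, we write an 18.8 kcal/mol barrier in free energy (harmonic, 1 atm) above the separated molecules at ωB97M-V/def2-TZVP//B3LYP-D3(BJ)/def2-SVP in the gas phase. The low modes get their own treatment in a 19.3 kcal/mol barrier in free energy (low modes after Grimme, 1 atm) above the separated molecules at ωB97M-V/def2-TZVP//B3LYP-D3(BJ)/def2-SVP in the gas phase. Changing the standard state, we arrive at a 16.9 kcal/mol barrier in free energy (harmonic, 1 M) above the separated molecules at ωB97M-V/def2-TZVP//B3LYP-D3(BJ)/def2-SVP in the gas phase and a 17.4 kcal/mol barrier in free energy (low modes after Grimme, 1 M) above the separated molecules at ωB97M-V/def2-TZVP//B3LYP-D3(BJ)/def2-SVP in the gas phase.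

The step closes with a reaction energy in electronic energy between the minima at the two ends of the path at ωB97M-V/def2-TZVP//B3LYP-D3(BJ)/def2-SVP in the gas phase that comes to -20.4 kcal/mol. We also have a reaction energy in electronic energy between the minima at the two ends of the path at B3LYP-D3(BJ)/def2-SVP in the gas phase that comes to -20.2 kcal/mol. We note a reaction energy in electronic energy between the separate, relaxed molecules of the two sides at ωB97M-V/def2-TZVP//B3LYP-D3(BJ)/def2-SVP in the gas phase that comes to -29.1 kcal/mol. The blind forecast of -14.0 kcal/mol for the reaction energy in electronic energy between the separate, relaxed molecules of the two sides at ωB97M-V/def2-TZVP//B3LYP-D3(BJ)/def2-SVP in the gas phase lies 15.1 kcal/mol over the calculated value.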